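Exam question: for the step `FC(F)(F)/[C:2]([C:1](c1ccccc1)=[CH2:4])=[CH:6]/[CH3:5]>>FC(F)(F)/[C:2](=[C:1](\c1ccccc1)[CH3:4])[CH:6]=[CH2:5]`, at what point of its path does the saddle point lie, how does that go with the reaction energy, and where does this step stand among the steps of its class?

The bond H5-C4 forms and the bond H5-C5 breaks: the hydrogen H5 leaves carbon C5 and ends on carbon C4. As drawn, from left to right, this step is a [1,5]-sigmatropic hydrogen shift.

The reactant `[CH2:4]=[C:1](/[C:2](=[CH:6]\[CH3:5])C(F)(F)F)c1ccccc1` is a diene. C4 is a methylene end, double-bonded to C1; C1 is joined by a single bond to C2; C2 is double-bonded to C6. C6 carries one hydrogen and is joined by a single bond to C5, a methyl group, and H5 is one of the three hydrogens of that methyl group. Read along the chain C5, C6, C2, C1, C4, the carbon that gives up H5 and the carbon that takes it up are the two ends of a chain of five carbon atoms.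

The product `[CH2:5]=[CH:6]/[C:2](=[C:1](\[CH3:4])c1ccccc1)C(F)(F)F` is a diene as well, with its double bonds shifted along the same chain. In the same step, C5-C6 rises to a double bond and C2-C1 rises to a double bond, while C6-C2 drops to a single bond and C1-C4 drops to a single bond. So one bond to hydrogen forms, one breaks, and the four carbon-carbon bonds of the chain change their order. The two ends trade roles: C5 goes from a methyl group to a methylene end, and C4 goes from a methylene end to a methyl group.

Two groups stand on the chain, and neither of them takes part in the bond changes. The phenyl group sits on C1, the neighbour of C4, the carbon that receives H5. The trifluoromethyl group sits on C2, the middle atom of the chain. C6, the neighbour of C5, bears only its hydrogen. C1 and C2 carry no hydrogen in either structure, and in the product these two carbons share a double bond that bears the phenyl group on one end and the trifluoromethyl group on the other.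

A bond's progress is the share made of its change in Wiberg bond order from end to end of the path; the energies, electronic, in the gas phase, at B3LYP-D3(BJ)/def2-SVP, count from the minimum at the reactant end of the path. 35.7 kcal/mol is the barrier, +5.4 kcal/mol the reaction energy. The saddle point in numbers: H5-C4 1.42 Å (bond order 0.47) and H5-C5 1.43 Å (bond order 0.45). On the mean the two forming and breaking bonds have come 51% of their way at the saddle point; the 508 steps of its class computed alike show a median of 49%, eight of ten between 47% and 51%: this step lies at the upper edge of that span, within a point of its end. Cut in two at their median reaction energy, -3.4 kcal/mol, these steps stand so: the half with the lower reaction energies has its saddle points at a median of 49%, the other half at 50%: within a point of each other: in this class the two halves do not part; this step is of the half with the higher reaction energies. Three classes computed alike, in the order of their median reaction energies, each with that median and with the median of how far the bonds have come at its saddle points: an allylboration of an aldehyde, 67 steps: -36.4 kcal/mol, 38%; a hetero-Diels-Alder reaction of a diene with a heterodienophile, 614 steps: -15.4 kcal/mol, 43%; this step's class, 508 steps: -3.4 kcal/mol, 49%. Eight of ten or more of the steps of this step's class keep within 2 points of its median; allow for as much on a next step of the class.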